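`C[Si](C)(C)C[C@@H:1]1[CH:5]=[CH:9][CH2:7][O:4][S@:6]1=O`

A trimethylsilylmethyl group sits on C1, the ring carbon next to sulfur S6, in the reaction as drawn: `C[Si](C)(C)C[C@@H:1]1[CH:5]=[CH:9][CH2:7][O:4][S@:6]1=O>>C[Si](C)(C)C/[CH:1]=[CH:5]\[CH:9]=[CH2:7].O=[S:6]=[O:4]`. The step drawn here, read from left to right, is a retro-hetero-Diels-Alder loss of sulfur dioxide from a sultine to a diene. The left side is a single molecule, a six-membered ring made up of C1, C5, C9, C7, O4 and S6. S6 also carries a second oxygen, doubly bonded and outside the ring. C1 bears one hydrogen besides the silylmethyl group, and C7 is a methylene carbon bonded to O4. C5 and C9 are joined by the ring's carbon-carbon double bond, and each carries one hydrogen. C1 and S6 are both drawn as stereocentres. The right side has two molecules. One is the diene `[CH2:7]=[CH:9]/[CH:5]=[CH:1]\C[Si](C)(C)C`, a four-carbon chain running C1, C5, C9, C7, with the silylmethyl group on C1 and a methylene end at C7. The other is sulfur dioxide, `O=[S:6]=[O:4]`, in which S6 holds O4 and the second oxygen. C1-S6 breaks, and C7-O4 breaks. C1-C5 rises to a double bond, C9-C7 rises to a double bond, and C5-C9 drops to a single bond. O4-S6 rises to a double bond. The silylmethyl group and C9 are drawn cis across C1-C5. The energies are electronic, in the gas phase; a reaction energy is the difference between the separate, relaxed molecules of the two sides; both levels are run on one set of geometries, from B3LYP-D3(BJ)/def2-SVP. The reaction energy of this step is 13.9 kcal/mol at B3LYP-D3(BJ)/def2-SVP, 2.6 kcal/mol at B3LYP-D3(BJ)/def2-TZVP; the shift is -11.3 kcal/mol. For this class (326 counted steps), shifts run from -11.6 kcal/mol to -10.1 kcal/mol in eight cases of ten, with a median of -10.8 kcal/mol; this step, one of those counted, lies inside that span. Given a further step of the class, the class's rule gives that step's reaction energy at B3LYP-D3(BJ)/def2-TZVP as the one at B3LYP-D3(BJ)/def2-SVP less 10.8 kcal/mol, give or take 0.8 kcal/mol, as far as that span reaches from the median; it is the shift's spread that the margin measures: how near either level comes to the true value is another matter. On this step: 13.9 kcal/mol less 10.8 kcal/mol gives 3.1 kcal/mol, where B3LYP-D3(BJ)/def2-TZVP gives 2.6 kcal/mol; the two values lie 0.5 kcal/mol apart, inside the margin.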